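On the drawing `CC[n:7]1[n:9][c:5](-c2ncco2)[o:6][c:4]1=O>>CC[N-:7][N+:9]#[C:5]c1ncco1.O=[C:4]=[O:6]` an ethyl group sits on N7, an oxazole ring sits on C5 through the carbon between that ring's nitrogen and oxygen, and a carbonyl oxygen sits on C4. The step drawn here, read from left to right, is a loss of carbon dioxide from a 1,3,4-oxadiazol-2(3H)-one to a nitrile imine. The starting material is built on a five-membered ring of N7, N9, C5, O6 and C4, in which N9 bears no substituent and O6 links C5 to C4. Two ring bonds break: C5-O6 and N7-C4. These cuts leave two fragments. One fragment is carbon dioxide, made of C4, O6 and the carbonyl oxygen, and in it C4-O6 rises to a double bond. The other fragment is the nitrile imine, an open chain that runs from the ethyl group through N7 and N9 to C5 and on to the oxazole ring. In this chain C5-N9 is drawn as a triple bond, N9 carries a formal positive charge and N7 carries a formal negative charge. Every barrier here is an electronic energy at B3LYP-D3(BJ)/def2-SVP; every structure stays as optimised in the gas phase; a solvent model changes the energy alone; the zero of every barrier is the reactant at its lowest located minimum. For this step the calculation gives a barrier of 52.6 kcal/mol in a conductor-like polarizable continuum model of acetonitrile and of 53.3 kcal/mol in the SMD (solvation model based on density) continuum model of acetonitrile: the change of model shifts the barrier by +0.7 kcal/mol. Across the 111 steps counted in this class, this change of model moves the barrier by +0.5 kcal/mol in the median; +0.2 kcal/mol to +0.8 kcal/mol covers eight of ten steps; this step is one of the counted; it lies within that span. If a further step of this class is in question, the class's rule gives that step's barrier in the SMD model of acetonitrile as the one in the conductor-like model of acetonitrile plus 0.5 kcal/mol, plus or minus 0.3 kcal/mol (so far does the span reach from its median); the margin speaks of the shift alone and leaves open whether either model is right; more than half of the median shift is margin here (0.3 kcal/mol of 0.5 kcal/mol): the direction carries to a further step, the size much less so. Worked through for this step, 52.6 kcal/mol plus 0.5 kcal/mol equals 53.1 kcal/mol; the calculation in the SMD model of acetonitrile gives 53.3 kcal/mol, a distance of 0.2 kcal/mol, inside the margin; had nothing been added, 0.7 kcal/mol would lie between the two. On the same geometries the more reliable ωB97M-V/def2-TZVP puts this step's gas-phase barrier 7.6 kcal/mol higher than B3LYP-D3(BJ)/def2-SVP does.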